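Start with what sits on the reacting atoms. In `C[C:3]#[N+:8][S-:9]` a methyl group sits on C3, C3 is triply bonded to N8, and N8 holds S9, with the plus charge on N8 and the minus charge on S9. In `CC(=O)c1ccc([C:7]#[CH:5])cc1` the alkyne end C5 carries a hydrogen and nothing else, while C7 carries a benzene ring with an acetyl group para to it. The product is `CC(=O)c1ccc(-[c:7]2[s:9][n:8][c:3](C)[cH:5]2)cc1`. The new bonds are C3-C5 and S9-C7. The ring in the product has five members.

As drawn, from left to right, this step is a 1,3-dipolar cycloaddition of a nitrile sulfide to an alkyne.

How high is the climb to the saddle point? And when somebody tells me "the barrier", which number am I being told? For a start, barriers are counted from the separated molecules; unless something else is named they are given in electronic energy, in the gas phase, at ωB97M-V/def2-TZVP//B3LYP-D3(BJ)/def2-SVP. The plain count for this step comes to a barrier of 11.4 kcal/mol in electronic energy above the separated molecules at ωB97M-V/def2-TZVP//B3LYP-D3(BJ)/def2-SVP in the gas phase.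

Zero-point energy is the first thing to bring in, and with it the calculation has a barrier of 11.8 kcal/mol in electronic energy with zero-point energy above the separated molecules at ωB97M-V/def2-TZVP//B3LYP-D3(BJ)/def2-SVP in the gas phase. Enthalpy is the next stop. The enthalpy of activation is the heat content of the saddle point minus that of the starting molecules, with zero-point and thermal energy counted in. This step has a barrier of 11.6 kcal/mol in enthalpy above the separated molecules at ωB97M-V/def2-TZVP//B3LYP-D3(BJ)/def2-SVP in the gas phase.

Free energy comes next, starting from a barrier of 22.2 kcal/mol in free energy (harmonic, 1 atm) above the separated molecules at ωB97M-V/def2-TZVP//B3LYP-D3(BJ)/def2-SVP in the gas phase. A change in the handling of the low modes brings a barrier of 23.6 kcal/mol in free energy (low modes after Grimme, 1 atm) above the separated molecules at ωB97M-V/def2-TZVP//B3LYP-D3(BJ)/def2-SVP in the gas phase. Last comes the standard state, with a barrier of 20.3 kcal/mol in free energy (harmonic, 1 M) above the separated molecules at ωB97M-V/def2-TZVP//B3LYP-D3(BJ)/def2-SVP in the gas phase. Its partner for the low modes is a barrier of 21.8 kcal/mol in free energy (low modes after Grimme, 1 M) above the separated molecules at ωB97M-V/def2-TZVP//B3LYP-D3(BJ)/def2-SVP in the gas phase.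

Now keep the geometries and change the method used for the energy. The barrier in electronic energy above the separated molecules in the gas phase, always with the saddle point and the minima on both sides as optimised at B3LYP-D3(BJ)/def2-SVP, comes to 5.8 kcal/mol at B3LYP-D3(BJ)/def2-SVP, 11.9 kcal/mol at M06-2X/6-311+G(d,p), 11.1 kcal/mol at M06-2X/6-31G(d), 12.3 kcal/mol at ωB97X-D/6-311+G(d,p) and 11.4 kcal/mol at ωB97M-V/def2-TZVP. Set against the geometry's own level, going from B3LYP-D3(BJ)/def2-SVP to M06-2X/6-311+G(d,p)//B3LYP-D3(BJ)/def2-SVP, in electronic energy in the gas phase, raises the barrier, counted from the separated molecules, by 6.1 kcal/mol. Likewise, going from B3LYP-D3(BJ)/def2-SVP to M06-2X/6-31G(d)//B3LYP-D3(BJ)/def2-SVP, in electronic energy in the gas phase, raises the barrier, counted from the separated molecules, by 5.3 kcal/mol. In the same way, going from B3LYP-D3(BJ)/def2-SVP to ωB97X-D/6-311+G(d,p)//B3LYP-D3(BJ)/def2-SVP, in electronic energy in the gas phase, raises the barrier, counted from the separated molecules, by 6.5 kcal/mol.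

Where does the step lead? The path ends with a reaction energy in electronic energy between the minima at the two ends of the path at B3LYP-D3(BJ)/def2-SVP in the gas phase that comes to -70.0 kcal/mol. The step closes on a reaction energy in electronic energy between the minima at the two ends of the path at ωB97M-V/def2-TZVP//B3LYP-D3(BJ)/def2-SVP in the gas phase that comes to -76.5 kcal/mol.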